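`C/[N+:1]([CH2-:2])=[CH:5]/[C:9](C)=[O:3].CC[C:4]#[CH:8]`

Start with the groups around the reacting atoms. The azomethine ylide `[CH2-:2]/[N+:1](C)=[CH:5]\[C:9](C)=[O:3]` is the same in all five members: its carbon C5 carries an acetyl group, its other end C2 is a bare methylene, and N1 between them bears a methyl group. The alkyne partner is terminal, with a hydrogen on C8 and the varied group on C4. Drawn for the ethyl member, the reaction is `C/[N+:1]([CH2-:2])=[CH:5]/[C:9](C)=[O:3].CC[C:4]#[CH:8]>>CC[C:4]1=[CH:8][CH2:2][N:1](C)[C@@H:5]1[C:9](C)=[O:3]`. Two bonds form, C5-C4 and C2-C8, the N1-C5 double bond becomes a single bond, and the triple bond of the alkyne ends up as the double bond of the new ring. The product `CC[C:4]1=[CH:8][CH2:2][N:1](C)[C@@H:5]1[C:9](C)=[O:3]` is a five-membered ring with one nitrogen. The acetyl group and the varied group end up on neighbouring ring atoms, C5 and C4.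

What differs sits directly on a reacting carbon. Ethyl in `[CH:8]#[C:4]CC` and hydroxymethyl in `[CH:8]#[C:4]CO` join C4 through a saturated carbon, and the hydroxymethyl group has an oxygen on that carbon. Bromo in `[CH:8]#[C:4]Br` puts a halogen straight on C4. The 2-pyridyl group in `C#Cc1ccccn1` joins through a ring carbon next to the ring nitrogen, and the dimethoxyboryl group in `C#CB(OC)OC` joins through boron, which carries two methoxy groups.

The forecaster reasoned that the barrier would depend mainly on how far the group on C4 would pull down the empty orbital of the alkyne. The forecaster expected that the empty p orbital on boron would do this best, giving dimethoxyboryl the lowest barrier. The electron-poor 2-pyridyl ring should come next, extending the conjugation. Bromo should sit in the middle because its inductive pull would be partly offset by its lone pairs. Hydroxymethyl should come after it, acting as an alkyl group with a mild inductive pull. Its hydroxyl might also reach toward the carbonyl oxygen and give some help. Ethyl would have no such help and should give the highest barrier.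

How high are the barriers? Barriers are counted from the separated molecules; unless something else is named they are given in electronic energy, in the gas phase, at ωB97M-V/def2-TZVP//B3LYP-D3(BJ)/def2-SVP. The blind forecast that the barriers would rise in the order the dimethoxyboryl member, the 2-pyridyl member, the bromo member, the hydroxymethyl member and the ethyl member holds as far as the calculation tells them apart: in rising order of the barrier in electronic energy above the separated molecules at ωB97M-V/def2-TZVP//B3LYP-D3(BJ)/def2-SVP in the gas phase: the dimethoxyboryl member, 0.4 kcal/mol; the 2-pyridyl member, 2.3 kcal/mol; the hydroxymethyl member, 4.5 kcal/mol, and the bromo member, 5.2 kcal/mol, about the same; the ethyl member, 7.2 kcal/mol. The calculation gives a range of 6.8 kcal/mol between the lowest and the highest value of the barrier in electronic energy above the separated molecules at ωB97M-V/def2-TZVP//B3LYP-D3(BJ)/def2-SVP in the gas phase in the series.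

Does the reaction energy go along with the barrier here? In rising order of the reaction energy in electronic energy between the separate, relaxed molecules of the two sides at ωB97M-V/def2-TZVP//B3LYP-D3(BJ)/def2-SVP in the gas phase: the bromo member, -77.7 kcal/mol; the hydroxymethyl member, -75.7 kcal/mol, and the 2-pyridyl member, -75.2 kcal/mol, about the same; the ethyl member, -71.4 kcal/mol; the dimethoxyboryl member, -65.9 kcal/mol. Among the five members, in five of the eight pairs that differ in both, the lower barrier in electronic energy above the separated molecules at ωB97M-V/def2-TZVP//B3LYP-D3(BJ)/def2-SVP in the gas phase goes with the higher reaction energy between the separate, relaxed molecules of the two sides, in the other three with the lower: the two do not go one way together; in one further pair the barrier differs though the reaction energy does not.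

The next place to look is the transition state, at the bond from C5 to C4. In rising order of the length of C5-C4 at the transition state: the bromo member, 2.53 Å; the hydroxymethyl member, 2.58 Å, and the ethyl member, 2.59 Å, about the same; the 2-pyridyl member, 2.69 Å; the dimethoxyboryl member, 2.78 Å. Among the five members, in seven of the eight pairs that differ in both, the lower barrier in electronic energy above the separated molecules at ωB97M-V/def2-TZVP//B3LYP-D3(BJ)/def2-SVP in the gas phase goes with the longer C5-C4 distance at the transition state, in the other one with the shorter; in one further pair the barrier differs though that distance does not.

The other bond that forms is C2-C8. The optimised structures have C2-C8 at 2.13 Å at the transition state of the dimethoxyboryl member, C2-C8 at 2.21 Å at the transition state of the 2-pyridyl member and C2-C8 at 2.24 Å at the transition state of the ethyl member. The other two members have C2-C8 at 2.25 Å at the transition state of the hydroxymethyl member and C2-C8 at 2.43 Å at the transition state of the bromo member. Among the five members, in six of the seven pairs that differ in both, the lower barrier in electronic energy above the separated molecules at ωB97M-V/def2-TZVP//B3LYP-D3(BJ)/def2-SVP in the gas phase goes with the shorter C2-C8 distance at the transition state, in the other one with the longer; in two further pairs the barrier differs though that distance does not.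

Length is one measure of a new bond and bond order is another. Bond orders are Wiberg bond orders in the IAO basis, at B3LYP-D3(BJ)/def2-SVP. The transition state is early in all five members. For the C2-C8 bond, in rising order of the share of its change in bond order that C2-C8 has made at the transition state: the bromo member, 22%; the hydroxymethyl member, 29%, and the 2-pyridyl member, 30%, and the ethyl member, 30%, and the dimethoxyboryl member, 34%, about the same. C5-C4 stands at 18% of its change in bond order at the transition state of the bromo member, and C2-C8 and C5-C4 are about equally far along at the transition state of the bromo member. Turning to the 2-pyridyl alkyne, C5-C4 stands at 12% of its change in bond order at the transition state of the 2-pyridyl member, and at the transition state of the 2-pyridyl member, C5-C4 is less advanced than C2-C8. C5-C4 stands at 13% of its change in bond order at the transition state of the dimethoxyboryl member, and at the transition state of the dimethoxyboryl member, C2-C8 is further along than C5-C4.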